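Look at this reaction with me: `C[Si](C)(C)[C:7]1=[CH:2][CH:5]=[CH:3][CH2:8][CH2:11]1.[CH:6]#[CH:1]>>C[Si](C)(C)[c:7]1[cH:2][cH:5][cH:3][cH:8][cH:11]1.[CH2:6]=[CH2:1]`. Two bonds have to form, H8-C6 and H11-C1, and two have to break, H8-C8 and C11-H11. Which atoms give up their hydrogens? C8 and C11, and you can see from the drawing that these two are neighbours. Now look at the ring: `C[Si](C)(C)[C:7]1=[CH:2][CH:5]=[CH:3][CH2:8][CH2:11]1` carries a six-membered ring, and it stays six-membered in `C[Si](C)(C)[c:7]1[cH:2][cH:5][cH:3][cH:8][cH:11]1`. C8-C11, a single bond as drawn on the left, gains double-bond character in the ring on the right. The trimethylsilyl group stays on C7 from one side to the other. Meanwhile `[CH:6]#[CH:1]` takes up both hydrogens and becomes `[CH2:6]=[CH2:1]`, and C6-C1 goes from a triple bond to a double bond. The step drawn here, read from left to right, is a transfer of two hydrogens from a cyclohexadiene to an alkyne, drawn as one step.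

So what do you want to know? How high is the barrier? From which point do you count it? Does the figure stay put when the level of theory changes?

Fix the convention for all that comes next: what follows is electronic energy at ωB97M-V/def2-TZVP on geometries from B3LYP-D3(BJ)/def2-SVP in the gas phase, with each barrier counted from the separated molecules, wherever nothing else is named. On that footing the step has a barrier of 33.4 kcal/mol in electronic energy above the separated molecules at ωB97M-V/def2-TZVP//B3LYP-D3(BJ)/def2-SVP in the gas phase.

Where else can the count start? Two partners can meet and form a complex, and that complex offers you a second zero. In the calculation, the same saddle point also has a barrier of 36.5 kcal/mol in electronic energy above the complex of the two partners at ωB97M-V/def2-TZVP//B3LYP-D3(BJ)/def2-SVP in the gas phase. And at the level on which the geometries were optimised? Counted from the complex of the two partners the barrier in electronic energy at B3LYP-D3(BJ)/def2-SVP in the gas phase is 4.7 kcal/mol higher than counted from the separated molecules. Keep basis-set superposition in mind: with a double-zeta basis, partners that sit close use each other's basis functions, so the complex and the saddle point both come out a few kcal/mol too low relative to the separated molecules.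

Now hold the geometries still and change the level of theory. What happens to the barrier? The barrier in electronic energy above the separated molecules in the gas phase, always with the saddle point and the minima on both sides as optimised at B3LYP-D3(BJ)/def2-SVP, comes to 22.3 kcal/mol at B3LYP-D3(BJ)/def2-SVP, 26.1 kcal/mol at B3LYP-D3(BJ)/def2-TZVP, 32.5 kcal/mol at M06-2X/6-311+G(d,p), 22.7 kcal/mol at PBE0-D3(BJ)/def2-TZVP and 33.4 kcal/mol at ωB97M-V/def2-TZVP.

Take these one at a time. Keep the functional and enlarge the basis. Set against B3LYP-D3(BJ)/def2-SVP, B3LYP-D3(BJ)/def2-TZVP//B3LYP-D3(BJ)/def2-SVP raises the barrier, counted from the separated molecules, by 3.8 kcal/mol; both barriers are in electronic energy in the gas phase. Next, change the functional as well. Set against B3LYP-D3(BJ)/def2-SVP, M06-2X/6-311+G(d,p)//B3LYP-D3(BJ)/def2-SVP raises the barrier, counted from the separated molecules, by 10.2 kcal/mol; both barriers are in electronic energy in the gas phase. Then try one more functional. Set against B3LYP-D3(BJ)/def2-SVP, PBE0-D3(BJ)/def2-TZVP//B3LYP-D3(BJ)/def2-SVP moves the barrier, counted from the separated molecules, by 0.4 kcal/mol: the two values count as about the same; both barriers are in electronic energy in the gas phase.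

Last comes the medium. What does a continuum around the molecules do to the count? At B3LYP-D3(BJ)/def2-SVP, in electronic energy, a conductor-like polarizable continuum model of acetonitrile in place of the gas phase raises the barrier, counted from the separated molecules, by 1.1 kcal/mol. Toluene comes with two models. At B3LYP-D3(BJ)/def2-SVP, in electronic energy, a conductor-like polarizable continuum model of toluene in place of the gas phase moves the barrier, counted from the separated molecules, by 0.7 kcal/mol: the two values count as about the same. At B3LYP-D3(BJ)/def2-SVP, in electronic energy, the SMD (solvation model based on density) continuum model of toluene in place of the gas phase moves the barrier, counted from the separated molecules, by 0.7 kcal/mol: the two values count as about the same.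

Where does the step lead? The step has a -48.7 kcal/mol reaction energy in electronic energy between the minima at the two ends of the path at ωB97M-V/def2-TZVP//B3LYP-D3(BJ)/def2-SVP in the gas phase. The calculation gives a -53.4 kcal/mol reaction energy in electronic energy between the minima at the two ends of the path at B3LYP-D3(BJ)/def2-SVP in the gas phase.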